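For the step `FC(F)(F)[C:6]1=[C:7](c2ncco2)[CH2:4][N:8]=[N:1][CH2:2]1>>FC(F)(F)[C:6]([C:7](c1ncco1)=[CH2:4])=[CH2:2].[N:8]#[N:1]`, where on its path does the saddle point lie, and where does that place the step among the others of its class?

The bonds C4-N8 and C2-N1 have to break, and the four other changes are changes of bond order between atoms already joined: C4-C7 rises to a double bond, C6-C2 rises to a double bond, N1-N8 rises to a triple bond, and C7-C6 drops to a single bond. The step drawn here, read from left to right, is a retro-Diels-Alder loss of dinitrogen from a 3,6-dihydropyridazine to a diene.

The reactant `FC(F)(F)[C:6]1=[C:7](c2ncco2)[CH2:4][N:8]=[N:1][CH2:2]1` is a ring of six atoms, four carbons and two nitrogens, and it holds one carbon-carbon double bond and one nitrogen-nitrogen double bond. Going round the ring, N1 is doubly bonded to N8, N8 is bonded to C4, C4 to C7, C7 is doubly bonded to C6, C6 is bonded to C2, and C2 closes the ring at N1. C2 and C4 are methylene carbons: each carries two hydrogens and no other group. N1 and N8 carry no substituent at all. The substituents sit on the two alkene carbons of the ring. C6 bears the trifluoromethyl group. C7 bears an oxazole ring, a ring of five atoms with one oxygen, one nitrogen and three carbons, attached through the carbon that lies between its oxygen and its nitrogen. The two methylene carbons therefore have different neighbours as drawn: C2 is joined to the carbon with the trifluoromethyl group, and C4 is joined to the carbon with the oxazole ring. The two bonds that break thus stand at two different carbons of an unsymmetrically substituted ring.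

The products are the diene `[CH2:4]=[C:7]([C:6](=[CH2:2])C(F)(F)F)c1ncco1` and dinitrogen `[N:8]#[N:1]`. In the diene, C2 and C4 are the two methylene ends, C2 is doubly bonded to C6, C4 is doubly bonded to C7, and a single bond joins C6 and C7. The trifluoromethyl group stays on C6 and the oxazole ring stays on C7. The dinitrogen molecule is made of N1 and N8.

Counted from the minimum at the reactant end of the path, the energies are electronic, at B3LYP-D3(BJ)/def2-SVP in the gas phase; how far a bond has come is measured by the share made of its change in Wiberg bond order from end to end of the path. 10.8 kcal/mol up to the saddle point, -29.9 kcal/mol from end to end of the path. The saddle point has C4-N8 at 1.76 Å (bond order 0.62) and C2-N1 at 1.93 Å (bond order 0.51). The 274 steps of its class, computed alike, have a median of 38% for how far the two breaking bonds have come at the saddle point, and eight of ten lie between 35% and 41%; here it is 41% on the mean: this step lies at the upper edge of that span, within a point of its end. Cut in two at their median reaction energy, -31.5 kcal/mol, these steps stand so: the more downhill half has its saddle points at a median of 38%, the other half at 39%: within a point of each other: in this class the two halves do not part; this step is of the less downhill half. Beside two other classes computed alike, from the most downhill on, each with its median reaction energy and the median of how far the bonds have come at its saddle points: this step's class, 274 steps: -31.5 kcal/mol, 38%; a 1,3-dipolar cycloaddition of an azimine to an alkene, 45 steps: -26.9 kcal/mol, 39%; a cheletropic loss of sulfur dioxide from a 3-sulfolene to a diene, 408 steps: +1.1 kcal/mol, 54%. In this step's class the bonds have come within 3 points of the class's median in eight of ten or more of the steps: so much to allow for on a next step of the class. This step's reaction energy is better taken from ωB97M-V/def2-TZVP, which on the same geometries gives -36.3 kcal/mol. At ωB97M-V/def2-TZVP the median reaction energy for this step's class would be about -36 kcal/mol in place of -31.5 kcal/mol. At ωB97M-V/def2-TZVP the median reaction energy for the cheletropic loss of sulfur dioxide from a 3-sulfolene to a diene would be about +14 kcal/mol in place of +1.1 kcal/mol.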